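The forecaster could see two drawn molecules, the list of bonds that change, and the method that was to be used. It could see no geometry of the saddle point and no energy. The reactants are `N[C:1](O)=[CH2:4]` and `C[CH:3](C)[CH3:7]`, and the products are `C[C:3](C)=[CH2:7]` and `N[CH:1](O)[CH3:4]`. In the alkene reactant, C1 carries the amino group and the hydroxy group, and C4 is a plain methylene end. In the alkane, C3 is the carbon with three methyl groups and the hydrogen H3, and C7 is one of those methyl carbons, bearing H7. Between reactants and products, H3-C3 breaks and C1-H3 forms, H7-C7 breaks and C4-H7 forms. C3-C7 rises to a double bond, and C1-C4 drops to a single bond. The six reacting atoms, C1, C4, H7, C7, C3 and H3, make up a ring at the transition state.

From these drawings the forecaster reasoned toward a barrier. It argued that taking two hydrogens off an alkane to leave an alkene should be costly. It also thought that the double bond being saturated should be steadied by its two heteroatom neighbours. The forecaster judged that an arrangement with two hydrogens shared between carbons at once would carry a high barrier, and it expected the two sides to lie close in energy. On those grounds the forecaster concluded that the transition state should be central. For H7 it pictured a hydrogen shared about equally between C7 and C4, and it expected the forming bond to be slightly longer than the breaking one.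

What does the saddle point look like? The calculation gives C1-H3 at 1.41 Å and C4-H7 at 1.34 Å and H3-C3 at 1.31 Å and H7-C7 at 1.44 Å at the transition state. For the hydrogen H7, the two distances are a C4-H7 distance of 1.34 Å and an H7-C7 distance of 1.44 Å. The forming bond is the shorter of the two, so the forecaster's guess that it would be slightly longer does not hold. Distances tell only part of it, and a second gauge helps; the bond orders are of Wiberg's kind, in the IAO basis and the charges are IAO charges, at B3LYP-D3(BJ)/def2-SVP on the data set's geometries. By that gauge, C4-H7 has made 54% of its change in bond order at the transition state, and H7-C7 has made 56% of its change in bond order. For the other hydrogen, C1-H3 has made 44% of its change in bond order, and H3-C3 has made 45% of its change in bond order. Over the whole set, on average the four forming and breaking bonds stand at 50% of their change in bond order. The two carbon-carbon bonds of the ring show a bond order of 1.29 for C3-C7 and a bond order of 1.26 for C1-C4. The calculated charges on the two carbons of the former alkene are -0.41 e on C4 and 0.26 e on C1.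

Now to the energies, where a practical chemist wants to know what is being quoted: energies are given in electronic energy at B3LYP-D3/TZVP in the gas phase, unless something else is named, and a barrier is counted from the separate reactants, each as the data set optimised it on its own. The energies are the RGD1 data set's own, at B3LYP-D3/TZVP; the set assigned the saddle point to this reaction with a trained classifier and reports no path followed from it at a DFT level; bond orders and charges are ours, at B3LYP-D3(BJ)/def2-SVP on the data set's geometries. For the forward direction the calculation gives a barrier in electronic energy at B3LYP-D3/TZVP in the gas phase (above the separate reactants, each as the data set optimised it on its own) that comes to 55.2 kcal/mol. The balance between the two sides is a reaction energy of 2.6 kcal/mol in electronic energy at B3LYP-D3/TZVP in the gas phase (between the molecules of the two sides, each as the data set optimised it on its own). For the back reaction, isobutene taking the two hydrogens from the amino alcohol, the calculation gives a reverse barrier of 52.6 kcal/mol in electronic energy at B3LYP-D3/TZVP in the gas phase (above the separate products, each as the data set optimised it on its own).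

That leaves the comparison, item by item. On the height of the barrier: the blind forecast of 46.0 kcal/mol for the barrier in electronic energy at B3LYP-D3/TZVP in the gas phase (above the separate reactants, each as the data set optimised it on its own) was 9.2 kcal/mol too low. On the position of the transition state: the blind forecast that the transition state would be central holds: this is a central transition state. On the bond that H7 makes to the methylene carbon: the blind forecast of 1.42 Å for C4-H7 at the transition state was 0.08 Å too long, which counts as a hit. On the bond that H7 gives up at the methyl carbon: the forecast of 1.38 Å for H7-C7 was 0.06 Å too short, which counts as a hit.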